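How close does a forecast from the structures alone come on this step?

What the forecaster could see was the step as drawn, `FC(F)[C:4]#[N+:1][S-:9].C[C:5](C)=[CH:8]C1CC1>>C[C:5]1(C)[C:4](C(F)F)=[N:1][S:9][C@@H:8]1C1CC1`, along with the bonds that change, the level, the medium and what was asked. What it could not see was any number of the calculation. The step drawn here, read from left to right, is a 1,3-dipolar cycloaddition of a nitrile sulfide to an alkene. Partner A is `FC(F)[C:4]#[N+:1][S-:9]`, which bears N1, C4 and S9, and partner B is `C[C:5](C)=[CH:8]C1CC1`, which bears C5 and C8.

Start with the drawing. C4 carries the difluoromethyl group and is bound to N1, which is bound to S9. C5 carries two methyl groups, and C8 carries the cyclopropyl ring. C4-C5 and S9-C8 are the two bonds that form. The product holds a five-membered ring.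

The forecaster expected the difluoromethyl group to pull the empty orbital of partner A down and to make C4 the electrophilic end. It reasoned that the alkene of partner B would donate into that orbital. The forecaster thought the dipole would be reactive. It reasoned that the two methyl groups on C5 would push the barrier up as C4 approached that carbon. From these thoughts the forecaster guessed a figure for the barrier. For the geometry, it expected the new carbon-carbon bond to lead the carbon-sulfur bond. It thought the long bonds of sulfur would keep S9-C8 considerably longer than C4-C5 at the transition state. It expected C4-C5 to be well along there and S9-C8 to be barely begun. The forecaster concluded that the transition state would be central, given a carbon-carbon bond already substantially developed and a strongly exothermic reaction.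

Now to the calculation. Energies are given in electronic energy at ωB97M-V/def2-TZVP//B3LYP-D3(BJ)/def2-SVP in the gas phase, unless something else is named, and a barrier is counted from the separated molecules. The path has a single stage.

How high is the climb from the two separated molecules? On the geometries optimised at B3LYP-D3(BJ)/def2-SVP, the saddle point's and those of the minima on both sides, the barrier in electronic energy above the separated molecules in the gas phase comes to 9.8 kcal/mol at M06-2X/def2-TZVP, 6.1 kcal/mol at PBE0-D3(BJ)/def2-TZVP, 8.2 kcal/mol at ωB97X-D/6-311+G(d,p) and 8.8 kcal/mol at ωB97M-V/def2-TZVP. The blind forecast of 14.0 kcal/mol for the barrier in electronic energy above the separated molecules at ωB97M-V/def2-TZVP//B3LYP-D3(BJ)/def2-SVP in the gas phase was 5.2 kcal/mol too high.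

Bringing the partners into the shape of the saddle point has its price: the electronic distortion energy of partner B at B3LYP-D3(BJ)/def2-SVP in the gas phase, 8.1 kcal/mol, is smaller than that of partner A, 14.3 kcal/mol. Next comes an electronic interaction energy of -20.7 kcal/mol between the two distorted partners at the transition state at B3LYP-D3(BJ)/def2-SVP in the gas phase. Across the whole step, the calculation gives a reaction energy of -60.6 kcal/mol in electronic energy between the separate, relaxed molecules of the two sides at ωB97M-V/def2-TZVP//B3LYP-D3(BJ)/def2-SVP in the gas phase.

Now the two new bonds, one at a time. For the carbon-carbon bond, the optimised structure has C4-C5 at 2.22 Å at the transition state, set beside C4-C5 at 1.53 Å at the product end of the path. The blind forecast of 2.20 Å for C4-C5 at the transition state was 0.02 Å too short, which counts as a hit.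

The sulfur end shows S9-C8 at 3.00 Å, set beside S9-C8 at 1.87 Å at the product end of the path. The blind forecast of 2.60 Å for S9-C8 at the transition state was 0.40 Å too short.

Lengths aside, there is a second measure of how far the atoms have come. The bond orders are of Wiberg's kind, in the IAO basis, at B3LYP-D3(BJ)/def2-SVP. The forming bonds stand with C4-C5 with a bond order of 0.29 at the transition state and S9-C8 with a bond order of 0.20. The old bonds of the two partners show C4-N1 with a bond order of 2.12 and C5-C8 with a bond order of 1.54. C4-C5 has made 30% of its change in bond order, and S9-C8 has made 21% of its change in bond order. On average the two forming bonds stand at 26% of their change in bond order. The blind forecast that the transition state would be central does not hold: this is an early transition state.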